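Let us start where the forecaster started, with nothing on the board but `CC=[C:6]=[O:8].CO[C:1](C)=[C:4]=O>>C/C=[C:6]1/[O:8][C:4](=O)[C@@:1]1(C)OC`. The forecaster thought of a carbon-carbon double bond of one molecule adding across the carbon-oxygen double bond of the other. The step drawn here, read from left to right, is a [2+2] cycloaddition of two ketenes to a 4-alkylidene beta-lactone (the diketene type). Partner A is `CC=[C:6]=[O:8]`, which bears C6 and O8, and partner B is `CO[C:1](C)=[C:4]=O`, which bears C1 and C4.

Before anybody reasons about energies, we read the drawing. Two bonds form, C1-C6 and C4-O8. C1-C4 drops to a single bond, and C6-O8 drops to a single bond. The new ring holds four atoms: C1, C6, O8 and C4. C1 carries a methyl group and a methoxy group, C4 keeps its outer oxygen, and C6 stays doubly bonded to the carbon that bears the other methyl group.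

Now we follow the forecaster's line of thought. The forecaster reasoned, mistakenly, that the methoxy group on C1 should push electron density onto that terminal carbon; such a group donates toward the far carbon of the double bond, and it is the ketene oxygen that enriches C1. From its premise about the methoxy group, the forecaster reasoned that C1 would act as the nucleophile toward C6, the central carbon of partner A. The forecaster expected O8 to close onto C4 afterwards. C1-C6 would therefore lead and be well developed at the transition state, while C4-O8 would lag, with the oxygen only beginning to swing toward C4. The forecaster guessed a distance for each of these two bonds, with C4-O8 the longer one.

The barrier came next in that reasoning. The forecaster reasoned that the methoxy group should lower it. It expected some cost from building a quaternary centre at C1 and from the methyl group on partner A. The forecaster weighed these against each other and guessed a figure.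

The last question was the look of the transition state. The forecaster reasoned that one well-formed bond and one long bond would place it roughly midway along the path. It concluded that the transition state would be central.

Now we turn to the calculation and go to the top of the path. The calculation finds a single imaginary frequency of 390i cm-1. We take the carbon-carbon contact next, and the optimised structure has a C1-C6 distance of 2.09 Å at the transition state. The forecast of 2.05 Å for C1-C6 is 0.04 Å shorter than the calculated value and counts as a hit. We move across the ring to the carbon-oxygen contact, where the structure has a C4-O8 distance of 2.23 Å. The forecast of 2.40 Å for C4-O8 is 0.17 Å longer than the calculated value. For scale, we write beside these a C1-C6 distance of 1.53 Å at the product end of the path and a C4-O8 distance of 1.39 Å.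

How high is the climb to that structure? We fix the convention on the board before we write an energy. Barriers are counted from the complex of the two partners; unless something else is named they are given in electronic energy with zero-point energy, in the gas phase, at ωB97M-V/def2-TZVP//B3LYP-D3(BJ)/def2-SVP. For this pair the calculation arrives at a barrier in electronic energy with zero-point energy above the complex of the two partners at ωB97M-V/def2-TZVP//B3LYP-D3(BJ)/def2-SVP in the gas phase that comes to 21.0 kcal/mol. The blind forecast of 20.0 kcal/mol for the barrier in electronic energy with zero-point energy above the complex of the two partners at ωB97M-V/def2-TZVP//B3LYP-D3(BJ)/def2-SVP in the gas phase lies 1.0 kcal/mol under the calculated value and counts as a hit. The other energy we need for the step is a reaction energy of -35.1 kcal/mol in electronic energy with zero-point energy between the minima at the two ends of the path at ωB97M-V/def2-TZVP//B3LYP-D3(BJ)/def2-SVP in the gas phase.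

Next we look at the orbitals. Their occupied levels are the HOMO of partner A at -6.2 eV at B3LYP-D3(BJ)/def2-SVP and the HOMO of partner B at -5.4 eV at B3LYP-D3(BJ)/def2-SVP. Their empty levels are the LUMO of partner A at -1.0 eV at B3LYP-D3(BJ)/def2-SVP and the LUMO of partner B at -1.4 eV at B3LYP-D3(BJ)/def2-SVP. Pairing them across the two molecules, we find that the gap from the HOMO of partner B to the LUMO of partner A at B3LYP-D3(BJ)/def2-SVP, 4.4 eV, is smaller than the gap from the HOMO of partner A to the LUMO of partner B at B3LYP-D3(BJ)/def2-SVP, 4.8 eV.

How does the electron density move between the partners? We need one more definition for that. The bond orders are of Wiberg's kind, in the IAO basis and the charges are IAO charges, at B3LYP-D3(BJ)/def2-SVP. Partner B has given up 0.27 e of charge at the transition state, and partner A has taken up 0.27 e of charge at the transition state. Atom by atom, we set each start beside its later value. C1 goes from a charge of 0.01 e on C1 at the reactant end of the path to a charge of 0.07 e on C1 at the transition state. C4 goes from a charge of 0.33 e on C4 at the reactant end of the path to a charge of 0.43 e on C4 at the transition state. C6 goes from a charge of 0.42 e on C6 at the reactant end of the path to a charge of 0.31 e on C6 at the transition state. O8 goes from a charge of -0.30 e on O8 at the reactant end of the path to a charge of -0.42 e on O8 at the transition state.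

That leaves the question of how far the bonds have come. The two new contacts show a bond order of 0.33 for C1-C6 and a bond order of 0.17 for C4-O8. In the ring's other two bonds we read a bond order of 1.28 for C1-C4 and a bond order of 1.61 for C6-O8. The bond order of C4-O8 at the transition state, 0.17, is smaller than that of C1-C6, 0.33. As a share of the whole journey, C1-C6 has covered 34% of the way to its product bond order at the transition state, and C4-O8 has covered 16% of the way to its product bond order. On average the two forming bonds stand at 25% of their change in bond order, and the calculation assigns a synchronicity of 0.64 at the transition state. The motion across the barrier divides as well: C1-C6 makes up 52% of the stretching of the two forming bonds in the imaginary mode, and C4-O8 makes up 48% of the stretching of the two forming bonds in the imaginary mode. The path runs in one stage, and along the path C1-C6 changes before C4-O8. The blind forecast that the transition state would be central does not hold: this is an early transition state.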